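On seeing `C[C:9]1=[C:8](c2cc(F)cc(F)c2)[CH2:7]C[CH2:1]1>>C[C:9]1=[CH:1]C[CH:7]=[C:8]1c1cc(F)cc(F)c1.[H][H]` the forecaster thought at once of the two hydrogens that leave. As drawn, from left to right, this step is a loss of dihydrogen from a five-membered ring (a 1,4-elimination across the ring). The ring of the reactant holds five carbons: C1, C7, C8, C9 and a methylene carbon that links C1 to C7. The methyl group stands on C9, the difluorophenyl group stands on C8, and the drawn ring double bond joins C8 to C9. H7 sits on C7 and H1 sits on C1, so the two carbons that lose hydrogen flank that double bond. H7-H1 forms, H7-C7 breaks and C1-H1 breaks. C7-C8 rises to a double bond, C9-C1 rises to a double bond and C8-C9 drops to a single bond, which gives the ring `CC1=CCC=C1c1cc(F)cc(F)c1` beside a molecule of hydrogen.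

The forecaster reasoned that two strong carbon-hydrogen bonds would have to give way before the new hydrogen-hydrogen bond and the new double bonds could compensate. It reasoned that the two leaving hydrogens would start rather far apart in this ring, so that the ring would have to distort to bring them together. The forecaster argued that the methyl and difluorophenyl groups would do little for the barrier, since the breaking bonds lie on unsubstituted ring positions. The forecaster guessed a definite figure for the barrier from these costs. The forecaster judged the step to be endothermic, since two carbon-hydrogen bonds and one double bond would go and only one hydrogen-hydrogen bond and two double bonds would come in return. The forecaster concluded that such a step should have a late transition state. Both carbon-hydrogen bonds should then be stretched beyond their normal length, and the forecaster guessed one length for the pair.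

What does the step cost in energy? Throughout, energies are given in electronic energy at ωB97M-V/def2-TZVP//B3LYP-D3(BJ)/def2-SVP in the gas phase and a barrier is counted from the minimum at the reactant end of the path, unless something else is named. The balance of the whole step comes out as a 32.1 kcal/mol reaction energy in electronic energy between the minima at the two ends of the path at ωB97M-V/def2-TZVP//B3LYP-D3(BJ)/def2-SVP in the gas phase. The climb itself comes to a barrier of 64.7 kcal/mol in electronic energy above the minimum at the reactant end of the path at ωB97M-V/def2-TZVP//B3LYP-D3(BJ)/def2-SVP in the gas phase. The blind forecast of 60.0 kcal/mol for the barrier in electronic energy above the minimum at the reactant end of the path at ωB97M-V/def2-TZVP//B3LYP-D3(BJ)/def2-SVP in the gas phase lies 4.7 kcal/mol under the calculated value.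

The geometry comes next, beginning with the hydrogen on C7. The calculation starts from H7-C7 measuring 1.11 Å at the reactant end of the path and arrives at H7-C7 measuring 1.57 Å at the transition state. The forecast of 1.45 Å for H7-C7 is 0.12 Å shorter than the calculated value. On the C1 side of the ring the path runs from C1-H1 measuring 1.11 Å at the reactant end of the path to C1-H1 measuring 1.59 Å at the transition state. The forecast of 1.45 Å for C1-H1 is 0.14 Å shorter than the calculated value. Set side by side, H7-C7 at the transition state, 1.57 Å, and C1-H1, 1.59 Å, are about the same. For the pair of hydrogens the optimised structures have H7-H1 measuring 0.99 Å at the transition state, next to H7-H1 measuring 0.76 Å at the product end of the path.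

What does the bonding look like at this point? For the bonding and the atoms, bond orders are Wiberg bond orders in the IAO basis and charges are IAO charges, at B3LYP-D3(BJ)/def2-SVP. The breaking bonds carry a bond order of 0.40 for H7-C7 at the transition state and a bond order of 0.39 for C1-H1, and the pair of hydrogens has a bond order of 0.49 for H7-H1. Within the ring the calculation shows a bond order of 1.34 for C7-C8, a bond order of 1.38 for C9-C1 and a bond order of 1.39 for C8-C9. The hydrogen on C7 carries a charge of 0.12 e on H7 at the reactant end of the path and then a charge of 0.01 e on H7 at the transition state. Its carbon carries a charge of -0.24 e on C7 at the reactant end of the path and then a charge of -0.16 e on C7 at the transition state. The hydrogen on C1 carries a charge of 0.12 e on H1 at the reactant end of the path and then a charge of 0.01 e on H1 at the transition state. Its carbon carries a charge of -0.24 e on C1 at the reactant end of the path and then a charge of -0.16 e on C1 at the transition state.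

How far has each bond come? H7-C7 stands at 58% of its change in bond order, and C1-H1 stands at 59% of its change in bond order. C1-H1 and H7-C7 are about equally far along at the transition state, and along the path C1-H1 and H7-C7 change together. H7-H1 stands at 49% of its change in bond order at the transition state. Along the path the bonds change in one stage. The three forming and breaking bonds have made 55% of their change in bond order on average at the transition state, with a synchronicity of 0.94 at the transition state. The blind forecast that the transition state would be late does not hold: the transition state is central.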